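`c1(c[c:7]([cH:1]cc1)[NH:5][C:3]([C@H:6]1[O:2][C@H]([C@@H]([C@@H]1O)O)n1c2c(c(N)nc[n:4]2)nc1)=[O:8])C(=O)O`

Beside the amide link sit the sugar ring on the carbonyl side, joined through C6, and the benzoic acid ring on the nitrogen side, joined through C7. Ring oxygen O2 is bonded to C6, and on its other side O2 meets the sugar carbon that carries the adenine base, whose ring nitrogen N4 faces the sugar. The acid group sits on the aromatic ring, one ring carbon away from C7.

`c1(c[c:7]([cH:1]cc1)[NH:5][C:3]([C@H:6]1[O:2][C@H]([C@@H]([C@@H]1O)O)n1c2c(c(N)nc[n:4]2)nc1)=[O:8])C(=O)O`

No bond forms or breaks: this is a turn about the carbon-nitrogen bond in an N-aryl amide. The atoms to follow are H5 and C7 on N5, with O8 on C3 as the reference. The origin of energies and geometries is a neural network potential named OrbMol v2.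

Questions for the walk: on which sides of O8 do the groups on N5 stand? What happens to C3-N5 on the way up? Does N5 keep its three bonds in one plane? Which neighbours stay in touch with H5, N4 or O2? What else moves along with the amide? And what does the turn cost?

Before the turn C7 stands on the side of O8, and after the turn H5 does. At the transition state both groups on N5 lean away from O8, one on each face of the carbonyl plane. The dihedral angle O8-C3-N5-H5 goes from about 175° through 119° at the saddle to about 10°. The torsion O8-C3-N5-C7 reads -115° in the transition state, against about 0° before the turn and about 180° after the turn.

Now the bonds. C3-N5 measures 1.42 Å in the transition structure, against 1.35 Å before the turn and 1.36 Å after the turn. C3-O8 is 1.22 Å before the turn, 1.20 Å at the saddle point and 1.22 Å after the turn. Before the turn the sum of the three bond angles at N5 is 360°, at the transition state about 335°, after the turn 359°.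

Next, the neighbours of H5. The contact H5···N4 goes from 2.2 Å before the turn to 2.1 Å in the transition structure and to 3.5 Å after the turn. The contact H5···O2 is 2.2 Å before the turn, 2.7 Å at the saddle point and 3.8 Å after the turn.

The potential was built to copy ωB97M-V in def2-TZVPD. The amide does not travel alone on this path. The group joined through C6-C3 turns as well. A turn about N5-C7 comes with the motion. The twist about N5-C7 (zero when flat) reads about 40° at the transition state, against about 10° before the turn and about 65° after the turn.

Gas-phase electronic energy is meant, counted from the starting form. Going over the top takes a barrier of 18.0 kcal/mol. The path began from a single initial conformer. The second minimum sits 6.8 kcal/mol above the first. From that second minimum the path has a return barrier of 11.2 kcal/mol. Just one of the two ways over the top was calculated.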